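`C[Se@:4](=[O:8])[C:6](C)(CCC(F)(F)F)[CH3:1]>>C[Se:4][OH:8].C[C:6](CCC(F)(F)F)=[CH2:1]`

`CCC[C:6](C)([CH3:1])[Se@@:4](C)=[O:8]>>CCC[C:6](C)=[CH2:1].C[Se:4][OH:8]`

Read from left to right, both reactions drawn here are of one class: each is a selenoxide syn elimination.

The reacting core is the same in both reactions. In the trifluoromethyl member and the methyl member alike, Se4 carries a methyl group, the oxygen O8 and the tertiary carbon C6. C6 bears two methyl groups and a chain; one of these methyl groups contains C1, and H1 is one of the hydrogens on C1. In both members one bond forms, H1-O8, and two break, H1-C1 and C6-Se4, and C1-C6 rises to a double bond while Se4-O8 drops to a single bond. The one change lies at the end of the chain on C6. Two methylene carbons lead away from C6 in both molecules, and the chain ends in a trifluoromethyl group in the trifluoromethyl member and in a methyl group in the methyl member. The changed group stands on neither an atom whose bonds change nor a neighbour of such an atom; it lies further along the chain. Each reaction gives two products. One is common to both: methaneselenenic acid, in which Se4 keeps its methyl group and holds O8, now bearing the former H1. The other is an alkene with a methylene end at C1, and C6 carries the remaining methyl group and the chain with its end group.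

A gap is called only where it is larger than 1.0 kcal/mol; the energies in both media rest on the geometries optimised in the gas phase; all barriers here are electronic energies from one level, B3LYP-D3(BJ)/def2-SVP; both members' barriers are counted from the reactant at its lowest located minimum. In the gas phase one finds a barrier of 18.1 kcal/mol for the trifluoromethyl member and of 16.7 kcal/mol for the methyl member, a gap of 1.4 kcal/mol with the methyl member as the lower. In a conductor-like polarizable continuum model of toluene, the trifluoromethyl member has a barrier of 19.0 kcal/mol and the methyl member one of 17.8 kcal/mol; between the two lies a gap of 1.2 kcal/mol, the methyl member being the lower. With the change of medium the trifluoromethyl member's barrier moves by +0.9 kcal/mol and the methyl member's by +1.1 kcal/mol; the gap between the two, counted as the methyl member's barrier less the trifluoromethyl member's, changes from -1.4 kcal/mol to -1.2 kcal/mol, by 0.2 kcal/mol. Among 76 counted pairs that 74 reactions of the class form, the sizes of the moves have these medians: 0.9 kcal/mol for a barrier, 0.4 kcal/mol for a gap; for eight of ten gaps the move is 0.6 kcal/mol or less; taken over the 50 pairs whose gap is called in the gas phase: the same order in the conductor-like model of toluene in 44, the other order in none, too close to call in 6; the class's count takes in this pair too. As for a further pair of this class, the estimate of the gap in the conductor-like model of toluene is the gap in the gas phase, to within 0.6 kcal/mol in eight cases of ten; a barrier by itself moves by 0.9 kcal/mol in the median, at least twice as far as a gap (0.4 kcal/mol); the 0.6 kcal/mol comes from the spread of the gaps' moves and says nothing of the error of the continuum model. The gap of this pair moves by 0.2 kcal/mol, which lies within the 0.6 kcal/mol that covers eight cases of ten; the methyl member has the lower barrier in the gas phase and in the conductor-like model of toluene alike: the order holds.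

How often such an estimate holds was counted on some computed cases of the class; for further cases it may hold less often.

With the geometries unchanged, a better level, ωB97M-V/def2-TZVP, gives gas-phase barriers of 25.7 kcal/mol for the trifluoromethyl member and 24.6 kcal/mol for the methyl member.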